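Notes to self, reading the groups off the drawing: `COC(=O)[C:2]#[N+:3][N-:5]C.C[C@H](CC#N)[CH:7]=[O:9]>>COC(=O)[C:2]1=[N:3][N:5](C)[C@@H:7]([C@H](C)CC#N)[O:9]1`. C2 carries the methyl ester group and is triply bonded to N3. N3 bears the formal plus charge and N5 the formal minus charge, and N5 also carries a methyl group. C7 is the aldehyde carbon: it carries one hydrogen, is double-bonded to O9, and its neighbour is a stereocentre with a methyl group and a methylene end leading to the cyano group. Partner A is `C[N-:5][N+:3]#[C:2]C(=O)OC`, which bears C2, N3 and N5, and partner B is `C[C@@H]([CH:7]=[O:9])CC#N`, which bears C7 and O9.

As drawn, from left to right, this step is a 1,3-dipolar cycloaddition of a nitrile imine to a carbonyl group.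

Now the product side. C2-O9 forms, N5-C7 forms, and O9-C7 drops to a single bond. C2-N3 is drawn triple on the left and double on the right. A five-membered ring closes through C2, N3, N5, C7 and O9.

Open points: do the two new bonds form in one movement or one at a time? How far has each come at the saddle point? Which partner gives electrons, and what does bending each partner cost? How high is the barrier, and where does the step end?

Geometry comes next. The optimised structure has C2-O9 at 2.13 Å and N5-C7 at 2.12 Å at the transition state. The ring in the product has C2-O9 measuring 1.37 Å at the product end of the path and N5-C7 measuring 1.46 Å. For the electronic side, the bond orders are of Wiberg's kind, in the IAO basis and the charges are IAO charges, at B3LYP-D3(BJ)/def2-SVP. In these terms, C2-O9 has covered 21% of the way to its product bond order at the transition state, and N5-C7 has covered 30% of the way to its product bond order. The bonds already present in the partners show C2-N3 with a bond order of 2.03, O9-C7 with a bond order of 1.60 and N5-N3 with a bond order of 1.46. Along the path N5-C7 and C2-O9 change together, and the path runs in one stage. The saddle point also gets a place on the path: the saddle point is early.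

Which partner gives electrons? Start with the frontier orbitals: the gap from the HOMO of partner B to the LUMO of partner A at B3LYP-D3(BJ)/def2-SVP, 6.2 eV, is larger than the gap from the HOMO of partner A to the LUMO of partner B at B3LYP-D3(BJ)/def2-SVP, 5.3 eV. Then the atoms at the two new bonds: partner A has N5 with a charge of -0.26 e at the reactant end of the path and N5 with a charge of -0.18 e at the transition state, and partner B has O9 with a charge of -0.39 e at the reactant end of the path and O9 with a charge of -0.45 e at the transition state.

Energies from here on: what follows is enthalpy at PBE0-D3(BJ)/def2-SVP on geometries from B3LYP-D3(BJ)/def2-SVP in the gas phase, with each barrier counted from the complex of the two partners, wherever nothing else is named. What does the bending cost? The electronic distortion energy of partner A at B3LYP-D3(BJ)/def2-SVP in the gas phase, 15.7 kcal/mol, is larger than that of partner B, 7.1 kcal/mol. Set against that stands an electronic interaction energy of -22.0 kcal/mol between the two distorted partners at the transition state at B3LYP-D3(BJ)/def2-SVP in the gas phase.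

How high is the climb? On the geometries optimised at B3LYP-D3(BJ)/def2-SVP, the saddle point's and those of the minima on both sides, the barrier in enthalpy above the complex of the two partners in the gas phase comes to 7.7 kcal/mol at B3LYP-D3(BJ)/def2-SVP, 9.7 kcal/mol at B3LYP-D3(BJ)/def2-TZVP, 12.4 kcal/mol at M06-2X/def2-TZVP, 10.2 kcal/mol at ωB97M-V/def2-TZVP and 6.7 kcal/mol at PBE0-D3(BJ)/def2-SVP.

Where does the step end? It closes the ring with a -51.6 kcal/mol reaction energy at PBE0-D3(BJ)/def2-SVP//B3LYP-D3(BJ)/def2-SVP in the gas phase, in enthalpy, between the minima at the two ends of the path.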